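The forecaster could see the structures, the bonds that change, the level and the medium. It could see no length, no energy and no other number of the calculation. I start from the same place. The reaction as drawn is `C=C(C)[N:4](N)[C:8](=C)C.[H][H]>>C=[CH:8]C.C=C(C)[NH:4]N`. Here partner A is `[H][H]`, which bears Ha and Hb, and partner B is `C=C(C)[N:4](N)[C:8](=C)C`, which bears N4 and C8.

I read the drawing before anything else. N4 carries an amino group and two isopropenyl groups. C8 is the vinylic carbon of one of them, with a methyl group and a methylene end. C8-Ha and N4-Hb form. Hb-Ha and N4-C8 break. The reacting atoms make a ring of four atoms at the transition state.

Now I follow the forecaster's reasoning. The forecaster reasoned that this exchange between a hydrogen molecule and a saturated single bond would have no low-lying orbital pathway. It expected the substituents to help a little. It still expected a barrier in the range of thermally forbidden four-center hydrogen transfers. The forecaster reasoned that the hydrogen molecule would have to be almost broken before the new bonds had much strength. It expected N4-C8 to be well stretched and C8-Ha to be fairly short by then. The forecaster concluded that the transition state should be late.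

That is the whole commitment. Now I turn to the calculation. It finds a single imaginary frequency of 1155i cm-1, and the path runs in one stage.

I take the carbon-nitrogen bond that must break. I read N4-C8 measuring 1.42 Å at the reactant end of the path, then N4-C8 measuring 1.53 Å at the transition state. The forecast of 2.00 Å for N4-C8 was 0.47 Å too long.

Next is the new bond on carbon. I read C8-Ha measuring 1.10 Å at the product end of the path, then C8-Ha measuring 1.77 Å at the transition state. The forecast of 1.40 Å for C8-Ha was 0.37 Å too short.

Two bonds remain. In the hydrogen molecule I read Hb-Ha measuring 0.76 Å at the reactant end of the path, then Hb-Ha measuring 1.43 Å at the transition state. For the new bond on nitrogen I read N4-Hb measuring 1.01 Å at the product end of the path, then N4-Hb measuring 1.10 Å at the transition state.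

What moves in the imaginary mode? Hb-Ha makes up 60% of the stretching of the four forming and breaking bonds in the imaginary mode, and C8-Ha makes up 31% of the stretching of the four forming and breaking bonds in the imaginary mode. Then N4-Hb makes up 9% of the stretching of the four forming and breaking bonds in the imaginary mode, and N4-C8 makes up 0% of the stretching of the four forming and breaking bonds in the imaginary mode.

Lengths alone leave me short of a position on the path, so I need a second measure. For what comes now, by bond order is meant the Wiberg bond order in the IAO basis, by charge the IAO charge, at B3LYP-D3(BJ)/def2-SVP. The two new bonds stand at C8-Ha with a bond order of 0.31 at the transition state and N4-Hb with a bond order of 0.64. The two old bonds stand at Hb-Ha with a bond order of 0.17 and N4-C8 with a bond order of 0.85.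

How far has each bond come? Hb-Ha has covered 83% of the way to its product bond order, and N4-C8 has covered 18% of the way to its product bond order. For the new pair, C8-Ha has covered 33% of the way to its product bond order, and N4-Hb has covered 71% of the way to its product bond order. The four forming and breaking bonds have made 51% of their change in bond order on average. The step has a synchronicity of 0.67 at the transition state. As to where the transition state lies, the blind forecast that the transition state would be late does not hold: the transition state is central.

I turn to the frontier orbitals. Partner A has the HOMO of partner A at -11.6 eV at B3LYP-D3(BJ)/def2-SVP and the LUMO of partner A at 1.9 eV at B3LYP-D3(BJ)/def2-SVP. Partner B has the HOMO of partner B at -5.4 eV at B3LYP-D3(BJ)/def2-SVP and the LUMO of partner B at 0.1 eV at B3LYP-D3(BJ)/def2-SVP. The gap from the HOMO of partner A to the LUMO of partner B at B3LYP-D3(BJ)/def2-SVP, 11.7 eV, is larger than the gap from the HOMO of partner B to the LUMO of partner A at B3LYP-D3(BJ)/def2-SVP, 7.3 eV.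

Charge moves in this step, and I check how much. Partner A has taken up 0.14 e of charge at the transition state, and partner B has given up 0.14 e of charge at the transition state. On one hydrogen I read -0.01 e on Ha at the reactant end of the path, then -0.40 e on Ha at the transition state. On the other I read 0.00 e on Hb at the reactant end of the path, then 0.26 e on Hb at the transition state.

Only now do I ask about energy. Energies are given in electronic energy at ωB97M-V/def2-TZVP//B3LYP-D3(BJ)/def2-SVP in the gas phase, unless something else is named, and a barrier is counted from the separated molecules. Over the whole step the calculation arrives at a reaction energy in electronic energy between the separate, relaxed molecules of the two sides at ωB97M-V/def2-TZVP//B3LYP-D3(BJ)/def2-SVP in the gas phase that comes to -14.9 kcal/mol.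

Which partner pays for reaching the shape of the transition state? The electronic distortion energy of partner A at B3LYP-D3(BJ)/def2-SVP in the gas phase, 61.8 kcal/mol, is larger than that of partner B, 20.1 kcal/mol. The 61.8 kcal/mol of electronic energy to distort partner A, the 20.1 kcal/mol of electronic energy to distort partner B and the electronic interaction energy of -6.6 kcal/mol between them add up to the barrier of 75.3 kcal/mol in electronic energy above the separated molecules at B3LYP-D3(BJ)/def2-SVP in the gas phase.

One number is left, the climb itself. The computed path has a barrier in electronic energy above the separated molecules at ωB97M-V/def2-TZVP//B3LYP-D3(BJ)/def2-SVP in the gas phase that comes to 76.5 kcal/mol. The blind forecast of 78.0 kcal/mol for the barrier in electronic energy above the separated molecules at ωB97M-V/def2-TZVP//B3LYP-D3(BJ)/def2-SVP in the gas phase was 1.5 kcal/mol too high, which counts as a hit.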